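Which bonds are made and broken, atom by atom, in `O=[C:8]=[CH:7]/[CH:3]=[C:5](/OC(F)(F)F)[CH:1]=[CH2:4]>>O=[C:8]1[CH2:4][CH:1]=[C:5](OC(F)(F)F)[CH:3]=[CH:7]1`?

The step drawn here, read from left to right, is a six-electron ring closure of a dienylketene to a cyclohexa-2,4-dienone.

What is the reactant built from? It is an open chain of six carbons, running C8, C7, C3, C5, C1, C4. C8 is doubly bonded to its oxygen and doubly bonded to C7: this is the ketene unit at one end of the chain. C7-C3 is a single bond, C3-C5 a double bond, C5-C1 a single bond and C1-C4 a double bond, with C4 as the methylene end at the far terminus.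

What sits at the reacting atoms? C8 bears its oxygen and no hydrogen. C7, C3 and C1 bear one hydrogen each, and C4 bears two. C5 bears no hydrogen; it carries the trifluoromethoxy group, joined to the chain through oxygen.

Which bonds change? One bond forms: C8-C4 joins the two ends of the chain. No bond is lost outright, and the other five bonds that change keep their atoms. C8-C7 drops to a single bond, C7-C3 rises to a double bond, C3-C5 drops to a single bond, C5-C1 rises to a double bond, and C1-C4 drops to a single bond.

What is new in the product? The product `O=[C:8]1[CH:7]=[CH:3][C:5](OC(F)(F)F)=[CH:1][CH2:4]1` is a ring of six carbons closed by C8-C4. C8 is now the carbonyl carbon of a ring ketone, C4 is a ring methylene, and C5 bears the trifluoromethoxy group on the new C5-C1 double bond.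

Gas phase, electronic energies, barriers from the reactant at its lowest located minimum; the geometries come from B3LYP-D3(BJ)/def2-SVP.

11.7 kcal/mol at B3LYP-D3(BJ)/def2-SVP, 12.7 kcal/mol at B3LYP-D3(BJ)/def2-TZVP: this step's barrier moves by +1.0 kcal/mol between the two.

Over 66 steps of the class, computed alike, that change has a median of +1.3 kcal/mol; its middle eight tenths run from +0.9 kcal/mol to +1.7 kcal/mol: this step lies inside that span.

The barrier at B3LYP-D3(BJ)/def2-SVP with the class's median added came within 0.4 kcal/mol of the barrier at B3LYP-D3(BJ)/def2-TZVP in eight of ten or more of these steps: allow for as much on a next step of the class.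

For this step the sum is 13.0 kcal/mol and the barrier at B3LYP-D3(BJ)/def2-TZVP 12.7 kcal/mol: 0.3 kcal/mol apart, within the allowance; without the median added the miss is 1.0 kcal/mol; this step is itself among the 66 steps counted.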